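In `NO[CH:6](N)[OH:4]` the carbon C6 carries a hydrogen, H6, a hydroxyl oxygen, O4, with its hydrogen H4, an amino group and an aminooxy group. The partner, formaldehyde, `[CH2:5]=[O:3]`, has two hydrogens on C5 and a double bond between C5 and O3. The products are methanol, `[CH3:5][OH:3]`, and `NO[C:6](N)=[O:4]`, in which C6 keeps its amino and aminooxy groups and O4 is a carbonyl oxygen. Comparing the two sides of the reaction fixes the bond changes. H6-C6 and H4-O4 break, while C5-H6 and O3-H4 form. C6-O4 rises to a double bond and C5-O3 drops to a single bond. Carbon C5 ends with three hydrogens and O3 with one, and both hydrogens change partners in the same step. At the saddle point the reacting atoms form a ring of six atoms: C5, H6, C6, O4, H4 and O3.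

This saddle point and the minima on both sides were optimised at B3LYP-D3(BJ)/def2-SVP in the gas phase. Every other level below is a single point on those same geometries. How high is the barrier at the level of the geometry? What does each further level give for this saddle point, and how far does its value stand from the first one? What follows is electronic energy at B3LYP-D3(BJ)/def2-SVP in the gas phase wherever nothing else is named, with each barrier counted from the separated molecules. The transfer of H6 and H4 has a 14.0 kcal/mol barrier in electronic energy above the separated molecules at B3LYP-D3(BJ)/def2-SVP in the gas phase. With the dispersion term left out of the same functional and basis set, the single points on those geometries yield a 17.8 kcal/mol barrier in electronic energy above the separated molecules at B3LYP/def2-SVP//B3LYP-D3(BJ)/def2-SVP in the gas phase. A new functional and a new basis set bring a 22.4 kcal/mol barrier in electronic energy above the separated molecules at M06-2X/def2-TZVP//B3LYP-D3(BJ)/def2-SVP in the gas phase. The last level keeps that basis set and changes the functional once again, and the saddle point then carries a 23.6 kcal/mol barrier in electronic energy above the separated molecules at ωB97M-V/def2-TZVP//B3LYP-D3(BJ)/def2-SVP in the gas phase.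

Now the reaction energies, in the same order of levels. The step as a whole has a -27.8 kcal/mol reaction energy in electronic energy between the separate, relaxed molecules of the two sides at B3LYP-D3(BJ)/def2-SVP in the gas phase. With the dispersion term left out, the single points on the same geometries yield a -28.1 kcal/mol reaction energy in electronic energy between the separate, relaxed molecules of the two sides at B3LYP/def2-SVP//B3LYP-D3(BJ)/def2-SVP in the gas phase. The next level brings a -27.2 kcal/mol reaction energy in electronic energy between the separate, relaxed molecules of the two sides at M06-2X/def2-TZVP//B3LYP-D3(BJ)/def2-SVP in the gas phase. The last level brings a -26.8 kcal/mol reaction energy in electronic energy between the separate, relaxed molecules of the two sides at ωB97M-V/def2-TZVP//B3LYP-D3(BJ)/def2-SVP in the gas phase.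

How far does each barrier stand from the value at the level of the geometry? The dispersion term comes first: at B3LYP-D3(BJ)/def2-SVP, in electronic energy, the D3(BJ) dispersion term lowers the barrier, counted from the separated molecules, by 3.8 kcal/mol. For the next level, going from B3LYP-D3(BJ)/def2-SVP to M06-2X/def2-TZVP//B3LYP-D3(BJ)/def2-SVP, in electronic energy in the gas phase, raises the barrier, counted from the separated molecules, by 8.4 kcal/mol. For the last level, going from B3LYP-D3(BJ)/def2-SVP to ωB97M-V/def2-TZVP//B3LYP-D3(BJ)/def2-SVP, in electronic energy in the gas phase, raises the barrier, counted from the separated molecules, by 9.6 kcal/mol.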